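`N#C[C:9]1=[C:8](c2ccccc2F)[C@@H:3]2O[C@H:5]1[CH:7]=[CH:4]2`

Start with what hangs on the reacting carbons. C9 carries the cyano group, and C8 carries a phenyl ring with a fluorine on the ring carbon next to the attachment point; C8 and C9 are joined by a double bond. C3 and C5 are the two bridgehead carbons. Each holds one hydrogen and the bridging oxygen, C3 is bonded to C8, and C5 is bonded to C9. The other double bond, C4-C7, links the two bridgeheads on the far side.

The reaction as drawn is `N#C[C:9]1=[C:8](c2ccccc2F)[C@@H:3]2O[C@H:5]1[CH:7]=[CH:4]2>>N#C[C:9]#[C:8]c1ccccc1F.o1[cH:3][cH:4][cH:7][cH:5]1`.

As drawn, from left to right, this step is a retro-Diels-Alder loss of an alkyne from a 7-oxanorbornadiene to a furan.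

C3-C8 and C5-C9 break, which leaves furan on one side and the alkyne with its cyano group and aryl ring on the other.

From the structures one would expect the cyano group and the aryl ring to ease this step by conjugating with the new triple bond. The forecaster reasoned that furan should recover its ring stabilisation as the two bonds loosen. The forecaster argued that trading two single bonds for two extra pi bonds should still cost energy. It expected the step to end uphill, though only moderately since furan is a weak diene. It also expected the barrier to stand above the products by the forward barrier of furan adding to an activated alkyne.

Unless something else is named, an energy here is an electronic energy at ωB97M-V/def2-TZVP on geometries from B3LYP-D3(BJ)/def2-SVP in the gas phase, and a barrier is counted from the reactant at its lowest located minimum. For this saddle point the calculation gives a 40.1 kcal/mol barrier in electronic energy above the reactant at its lowest located minimum at ωB97M-V/def2-TZVP//B3LYP-D3(BJ)/def2-SVP in the gas phase. On that climb, the blind forecast of 35.0 kcal/mol for the barrier in electronic energy above the reactant at its lowest located minimum at ωB97M-V/def2-TZVP//B3LYP-D3(BJ)/def2-SVP in the gas phase was 5.1 kcal/mol too low.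

Now the kinds of energy. With the vibrations at their zero point, the step shows a 37.8 kcal/mol barrier in electronic energy with zero-point energy above the reactant at its lowest located minimum at ωB97M-V/def2-TZVP//B3LYP-D3(BJ)/def2-SVP in the gas phase. The enthalpy of activation is the heat content of the saddle point minus that of the reactant, with zero-point and thermal vibrational energy included. In those terms the step has a 38.3 kcal/mol barrier in enthalpy above the reactant at its lowest located minimum at ωB97M-V/def2-TZVP//B3LYP-D3(BJ)/def2-SVP in the gas phase. Next comes a 36.9 kcal/mol barrier in free energy (harmonic, 1 atm) above the reactant at its lowest located minimum at ωB97M-V/def2-TZVP//B3LYP-D3(BJ)/def2-SVP in the gas phase. The treatment of the low modes gives a 37.1 kcal/mol barrier in free energy (low modes after Grimme, 1 atm) above the reactant at its lowest located minimum at ωB97M-V/def2-TZVP//B3LYP-D3(BJ)/def2-SVP in the gas phase. Changing the standard state gives a 36.9 kcal/mol barrier in free energy (harmonic, 1 M) above the reactant at its lowest located minimum at ωB97M-V/def2-TZVP//B3LYP-D3(BJ)/def2-SVP in the gas phase and a 37.1 kcal/mol barrier in free energy (low modes after Grimme, 1 M) above the reactant at its lowest located minimum at ωB97M-V/def2-TZVP//B3LYP-D3(BJ)/def2-SVP in the gas phase.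

Turning to the level of theory, the barrier in electronic energy above the reactant at its lowest located minimum in the gas phase, always with the saddle point and the minima on both sides as optimised at B3LYP-D3(BJ)/def2-SVP, comes to 32.8 kcal/mol at B3LYP-D3(BJ)/def2-SVP, 35.8 kcal/mol at M06-2X/def2-TZVP, 40.6 kcal/mol at ωB97X-D/def2-SVP and 40.1 kcal/mol at ωB97M-V/def2-TZVP. Set against the geometry's own level, going from B3LYP-D3(BJ)/def2-SVP to M06-2X/def2-TZVP//B3LYP-D3(BJ)/def2-SVP, in electronic energy in the gas phase, raises the barrier, counted from the reactant at its lowest located minimum, by 3.0 kcal/mol. The other comparison on that footing is that going from B3LYP-D3(BJ)/def2-SVP to ωB97X-D/def2-SVP//B3LYP-D3(BJ)/def2-SVP, in electronic energy in the gas phase, raises the barrier, counted from the reactant at its lowest located minimum, by 7.8 kcal/mol.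

The path has a reaction energy of 14.4 kcal/mol in electronic energy between the minima at the two ends of the path at ωB97M-V/def2-TZVP//B3LYP-D3(BJ)/def2-SVP in the gas phase. Its two ends also show a reaction energy of 8.8 kcal/mol in electronic energy between the minima at the two ends of the path at B3LYP-D3(BJ)/def2-SVP in the gas phase. Full separation gives a reaction energy of 19.0 kcal/mol in electronic energy between the separate, relaxed molecules of the two sides at ωB97M-V/def2-TZVP//B3LYP-D3(BJ)/def2-SVP in the gas phase. The blind forecast of 17.0 kcal/mol for the reaction energy in electronic energy between the separate, relaxed molecules of the two sides at ωB97M-V/def2-TZVP//B3LYP-D3(BJ)/def2-SVP in the gas phase was 2.0 kcal/mol too low, which counts as a hit.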